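In `[S-:1][N+:3]#[C:9]c1ccc(Cl)cc1` the carbon C9 carries a phenyl ring with a chlorine atom para to it; C9 is joined by a triple bond to N3, which has a formal positive charge and is bonded to S1, which has a formal negative charge. In `[CH:6]#[C:7]c1ccco1` the alkyne carbon C7 carries a furan ring, attached through the ring carbon next to the furan oxygen, and the alkyne carbon C6 carries one hydrogen atom. The two molecules react as drawn: `Clc1ccc([C:9]#[N+:3][S-:1])cc1.c1coc([C:7]#[CH:6])c1>>Clc1ccc(-[c:9]2[n:3][s:1][c:7](-c3ccco3)[cH:6]2)cc1`.

As drawn, from left to right, this step is a 1,3-dipolar cycloaddition of a nitrile sulfide to an alkyne.

The chain of C9, N3 and S1 becomes linked at both of its ends to the alkyne unit of C6 and C7. Two bonds form. C9-C6 joins the carbon end of the chain to the alkyne carbon that bears hydrogen, and S1-C7 joins the sulfur end of the chain to the alkyne carbon that bears the furan ring. The drawn orientation thus places sulfur on the furan-bearing carbon and the chlorophenyl-bearing carbon on the hydrogen-bearing carbon. C9-N3 is a triple bond in the nitrile sulfide, and C6-C7 is a triple bond in the alkyne; in the alternating-bond drawing of the product, each of the two is a double bond. The sulfur-nitrogen bond remains a single bond in that drawing. Every atom of both reactants stays in the product, nothing is split off, and the formal charges on N3 and S1 are gone. New in the neutral product `Clc1ccc(-[c:9]2[cH:6][c:7](-c3ccco3)[s:1][n:3]2)cc1` is a five-membered isothiazole ring of S1, N3, C9, C6 and C7, with the chlorophenyl ring on C9, a hydrogen atom on C6 and the furan ring on C7, while S1 and N3 carry no substituent.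

B3LYP-D3(BJ)/def2-SVP for energies, geometries and harmonic frequencies alike, ideal gases at 298.15 K and 1 atm each; in this class two molecules meet at the saddle point, and barriers count from the separated molecules. The Gibbs free energy of activation is the electronic barrier plus the changes in zero-point energy and thermal enthalpy, plus the entropy term, which is minus the temperature times the change in entropy. A correction of +11.6 kcal/mol leads from 6.1 kcal/mol in electronic energy to 17.7 kcal/mol in free energy. Two molecules become one unit at the saddle point, so free motion turns into vibration: the entropy term alone comes to +11.4 kcal/mol. 337 reactions counted for the class: a median correction of +12.0 kcal/mol, four in five between +10.6 kcal/mol and +13.8 kcal/mol; here it lies inside that range. A margin of 1.8 kcal/mol around the electronic barrier plus 12.0 kcal/mol took in at least four in five of these reactions: keep it for a further reaction. Here: 18.1 kcal/mol by the sum, 17.7 kcal/mol by the calculation: 0.4 kcal/mol apart, inside the margin.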